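Which bonds have to be made and which broken, and between which labelled atoms? Read them off the reaction as drawn: `CC[C:5]#[N+:8][O-:6].COC(=O)[C:4]#[C:2]C(F)(F)F>>CC[c:5]1[n:8][o:6][c:2](C(F)(F)F)[c:4]1C(=O)OC`. The step drawn here, read from left to right, is a 1,3-dipolar cycloaddition of a nitrile oxide to an alkyne.

What do you have on the left? Two separate molecules. One is `CC[C:5]#[N+:8][O-:6]`, the nitrile oxide: a chain of three atoms, C5, N8 and O6, with a triple bond C5-N8, a formal positive charge on N8 and a formal negative charge on O6. An ethyl group sits on C5. The other is `COC(=O)[C:4]#[C:2]C(F)(F)F`, the alkyne, with its triple bond between C4 and C2. C4 carries a methyl ester group and C2 carries a trifluoromethyl group, and neither of these two carbons bears a hydrogen. What do you have on the right? One molecule, `CC[c:5]1[n:8][o:6][c:2](C(F)(F)F)[c:4]1C(=O)OC`, a five-membered ring of C5, N8, O6, C2 and C4 with no formal charges. Which bonds are new? Two of them: C5-C4 joins the carbon of the nitrile oxide to the alkyne carbon with the ester group, and O6-C2 joins the oxygen of the nitrile oxide to the alkyne carbon with the trifluoromethyl group. Which bonds are gone? None outright, and no atom leaves its partner: C5-N8 is triple on the left and double in the ring, and C4-C2 is triple on the left and double in the ring.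

The two levels differ in how the energy is computed, not in the structures: the geometries are those of B3LYP-D3(BJ)/def2-SVP; each reaction energy is taken between the separate, relaxed molecules of the two sides; all energies are electronic energies in the gas phase. This step's reaction energy is -86.2 kcal/mol at M06-2X/def2-TZVP and -90.9 kcal/mol at ωB97M-V/def2-TZVP: a shift of -4.7 kcal/mol. For this class (373 counted steps), the median shift is -4.8 kcal/mol, with eight of ten between -5.6 kcal/mol and -4.0 kcal/mol; this step, one of those counted, lies inside that span. Given a further step of the class, the reaction energy at ωB97M-V/def2-TZVP is estimated as the one at M06-2X/def2-TZVP less 4.8 kcal/mol, with a margin of 0.8 kcal/mol (how far that span reaches from its median); what the margin covers is the shift's spread among the counted steps, not the error of either level. Worked on this step, -86.2 kcal/mol less 4.8 kcal/mol makes -91.0 kcal/mol, where ωB97M-V/def2-TZVP gives -90.9 kcal/mol; the two values lie 0.1 kcal/mol apart, inside the margin; without the median shift the two values lie 4.7 kcal/mol apart.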